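What can be read off the two drawn reactants? The first is `C[C:5](=[NH:7])[CH3:3]`, an imine. Its carbon C5 is doubly bonded to the nitrogen N7, which bears one hydrogen, and C5 carries two methyl groups. One of these methyl carbons is C3, and H3 is one of its hydrogens. The second reactant is `NC[CH:6]=[CH2:8]`. Its double bond joins the terminal methylene carbon C8 to C6, and C6 bears an aminomethyl group.

Which bonds differ between the reactants and the product `C[C:5]([NH:7][CH:6](CN)[CH3:8])=[CH2:3]`? Two bonds are new and one is gone. C6-N7 forms and joins the two molecules into one. C8-H3 forms and makes C8 a methyl carbon. C3-H3 breaks. Around them, C3-C5 rises to a double bond, C5-N7 drops to a single bond, and C6-C8 drops to a single bond. The six reacting atoms, H3, C3, C5, N7, C6 and C8, make up a ring at the transition state.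

What would one expect from the structures alone? The forecaster reasoned that the alkene has only an aminomethyl group beside it and would offer the nitrogen no strong pull. The forecaster thought the hydrogen on C3 would get only slight help from the neighbouring imine. It reasoned that the barrier should therefore be high. The forecaster pictured C3-H3 as clearly stretched at the saddle point, and it expected C6-N7 to be long there because the alkene carbon would only be beginning to receive the nitrogen. The forecaster concluded that C3-H3 would be further along than C6-N7.

How long are the three forming and breaking bonds at the saddle point? The calculation gives C8-H3 at 1.37 Å and C6-N7 at 2.10 Å and C3-H3 at 1.42 Å at the transition state. On the bond between nitrogen and carbon: the forecast of 2.10 Å for C6-N7 is exactly the calculated value and counts as a hit. On the breaking bond to hydrogen: the forecast of 1.35 Å for C3-H3 is 0.07 Å shorter than the calculated value and counts as a hit.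

How far has each bond come in this one picture? A word on the measures is needed here: charges are IAO charges and bond orders are Wiberg bond orders in the IAO basis, at B3LYP-D3(BJ)/def2-SVP on the data set's geometries. For the hydrogen held between its two carbons, the calculation finds that at the transition state, C3-H3 and C8-H3 are about equally far along. Its two contacts show a C3-H3 bond order of 0.43 at the transition state and a C8-H3 bond order of 0.48. For the contact of the nitrogen with the alkene, the bond order of C6-N7 at the transition state, 0.42, is smaller than that of C8-H3, 0.48. On C3-H3 set against C6-N7: the blind forecast that C3-H3 would be further along than C6-N7 at the transition state has the numbers leaning in its favour: they put the breaking of C3-H3 ahead, though not by enough on every measure for a firm call.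

Where does the saddle point stand between the two sides? The calculation finds that the three forming and breaking bonds have made 49% of their change in bond order on average at the transition state, and the saddle point is central.

How high is the barrier? A convention comes before the value: energies are given in electronic energy at B3LYP-D3/TZVP in the gas phase, unless something else is named, and a barrier is counted from the separate reactants, each as the data set optimised it on its own. The energies are the RGD1 data set's own, at B3LYP-D3/TZVP; the set assigned the saddle point to this reaction with a trained classifier and reports no path followed from it at a DFT level; bond orders and charges are ours, at B3LYP-D3(BJ)/def2-SVP on the data set's geometries. The calculation gives a 36.2 kcal/mol barrier in electronic energy at B3LYP-D3/TZVP in the gas phase (above the separate reactants, each as the data set optimised it on its own). On this height: the blind forecast of 38.0 kcal/mol for the barrier in electronic energy at B3LYP-D3/TZVP in the gas phase (above the separate reactants, each as the data set optimised it on its own) lies 1.8 kcal/mol over the calculated value and counts as a hit.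

How do the two sides compare in energy? The calculation gives a -15.3 kcal/mol reaction energy in electronic energy at B3LYP-D3/TZVP in the gas phase (between the molecules of the two sides, each as the data set optimised it on its own).

And what does the way back cost? For the back reaction the calculation gives a reverse barrier of 51.5 kcal/mol in electronic energy at B3LYP-D3/TZVP in the gas phase (above the product as the data set optimised it on its own).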